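How far have the moving hydrogens travelled at the top of the climb in `c1cc([C:7]2=[CH:13][CH2:6][CH2:12][CH:4]=[CH:11]2)ccn1.[CH:1]#[CH:8]>>c1cc(-[c:7]2[cH:11][cH:4][cH:12][cH:6][cH:13]2)ccn1.[CH2:1]=[CH2:8]`? The step drawn here, read from left to right, is a transfer of two hydrogens from a cyclohexadiene to an alkyne, drawn as one step. Partner A is `[CH:4]1=[CH:11][C:7](c2ccncc2)=[CH:13][CH2:6][CH2:12]1`, which bears C6, C4, H6, C7, H12, C11, C12 and C13, and partner B is `[CH:1]#[CH:8]`, which bears C1 and C8.

Start with the drawing. The six-membered carbon ring of partner A has two double bonds, C7-C13 and C4-C11, and its two saturated carbons, C6 and C12, are neighbours. Each of those carbons gives up one hydrogen. Two bonds break, H6-C6 and C12-H12, and two form, H6-C1 and H12-C8. The pyridine ring hangs on C7, which stands two bonds from C6 and three bonds from C12. Partner B carries one hydrogen on each carbon and nothing else. On the product side the carbon ring is a benzene ring that still carries the pyridine ring, and C1 and C8 are joined by a double bond.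

That leaves plain questions. With the pyridine ring off to one side, do the two hydrogens travel as a pair, or does one run ahead? What is happening to the triple bond and to the ring while they cross? Which way does charge shift, and what does the whole event cost?

The saddle point shows 1.50 Å for H6-C1 and 1.52 Å for H12-C8 and 1.26 Å for H6-C6 and 1.25 Å for C12-H12 at the transition state. The ring's two bonds to hydrogen begin with H6-C6 measuring 1.11 Å at the reactant end of the path and C12-H12 measuring 1.10 Å. The new bonds come to H6-C1 measuring 1.09 Å at the product end of the path and H12-C8 measuring 1.09 Å.

The charges are IAO charges and the bond orders are of Wiberg's kind, in the IAO basis, at B3LYP-D3(BJ)/def2-SVP. On the two hydrogens, the bond order of H6-C6 at the transition state, 0.60, and that of C12-H12, 0.62, are about the same, and the bond order of H6-C1 at the transition state, 0.32, and that of H12-C8, 0.30, are about the same. Along the path H6-C1 and H12-C8 change together, and along the path H6-C6 and C12-H12 change together. H6-C1, H12-C8, H6-C6 and C12-H12 are about equally far along at the transition state, and the four forming and breaking bonds have made 34% of their change in bond order on average at the transition state. The path runs in one stage, with a synchronicity of 0.98 at the transition state. This is an early transition state.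

The triple bond of partner B stands at the saddle point as C1-C8 with a bond order of 2.49 at the transition state. Around C7, where the pyridine ring sits, the optimised structure has C11-C7 with a bond order of 1.14 and C7-C13 with a bond order of 1.64.

Now the charge. On partner B the calculation has C1 with a charge of -0.20 e at the reactant end of the path and C1 with a charge of -0.23 e at the transition state. On partner A it has C6 with a charge of -0.24 e at the reactant end of the path and C6 with a charge of -0.20 e at the transition state.

Now the price. The setting, unless another is named: electronic energy, ωB97X-D/def2-TZVP//B3LYP-D3(BJ)/def2-SVP, the gas phase, with a barrier measured from the separated molecules. The climb comes out as a 31.0 kcal/mol barrier at ωB97X-D/def2-TZVP//B3LYP-D3(BJ)/def2-SVP in the gas phase, in electronic energy, above the separated molecules.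

Which partner pays for the bending? The electronic distortion energy of partner A at B3LYP-D3(BJ)/def2-SVP in the gas phase, 23.2 kcal/mol, is larger than that of partner B, 13.5 kcal/mol. The full account of that cost reads like this: the 23.2 kcal/mol of electronic energy to distort partner A, the 13.5 kcal/mol of electronic energy to distort partner B and the electronic interaction energy of -14.2 kcal/mol between them add up to the barrier of 22.5 kcal/mol in electronic energy above the separated molecules at B3LYP-D3(BJ)/def2-SVP in the gas phase.

Where does the step end? It closes with a -52.2 kcal/mol reaction energy at ωB97X-D/def2-TZVP//B3LYP-D3(BJ)/def2-SVP in the gas phase, in electronic energy, between the separate, relaxed molecules of the two sides.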